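What bonds have to be made and broken in `[CH3:9][OH:1].FC(F)(F)[C:3](C1CC1)=[O:7]>>[CH2:9]=[O:1].FC(F)(F)[C@H:3](C1CC1)[OH:7]`?

The step drawn here, read from left to right, is an uncatalysed transfer of two hydrogens from an alcohol to a carbonyl group. Two bonds form, H9-C3 and H1-O7, and two break, H9-C9 and O1-H1. The alcohol is methanol, `[CH3:9][OH:1]`, in which C9 carries H9 and O1 carries H1. C9 has O1 as its sole neighbour other than hydrogen. The carbonyl partner is a ketone, `[O:7]=[C:3](C1CC1)C(F)(F)F`, whose carbonyl carbon C3 is double-bonded to O7 and also carries a trifluoromethyl group and a cyclopropyl ring. H9 passes from C9 to C3, and H1 passes from O1 to O7. C9-O1 rises to a double bond. The methanol becomes formaldehyde, `[CH2:9]=[O:1]`. C3-O7 drops to a single bond. The ketone becomes an alcohol, `[OH:7][C@@H:3](C1CC1)C(F)(F)F`. In that product C3 bears four different groups: the former H9, the hydroxyl oxygen O7, the trifluoromethyl group and the cyclopropyl ring. The drawing gives this carbon one defined configuration.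

The zero of every barrier is the separated molecules; no structure was relaxed in a solvent model: each such model acts on the gas-phase geometries as they are; one level serves throughout, B3LYP-D3(BJ)/def2-SVP, and the energies are electronic. This step's barrier is 20.3 kcal/mol in the gas phase and 22.8 kcal/mol in a conductor-like polarizable continuum model of acetonitrile, a shift of +2.5 kcal/mol with the change of medium. With 249 steps of this class counted, the shift of the barrier has +2.4 kcal/mol as its median and +1.7 kcal/mol to +3.0 kcal/mol as the span of eight in ten; this step belongs to those counted and lies within that span. Where a further step of this class comes in, add 2.4 kcal/mol to its barrier in the gas phase to estimate the one in the conductor-like model of acetonitrile, the margin being 0.7 kcal/mol (so far does the span reach from its median); that margin is on the change of medium alone. With this step's own numbers the rule reads 20.3 kcal/mol plus 2.4 kcal/mol, or 22.7 kcal/mol; the barrier computed in the conductor-like model of acetonitrile is 22.8 kcal/mol, a distance of 0.1 kcal/mol, inside the margin; had nothing been added, 2.5 kcal/mol would lie between the two. B3LYP-D3(BJ)/def2-SVP puts this step's gas-phase barrier too low: on the same geometries ωB97M-V/def2-TZVP gives 29.8 kcal/mol.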